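I start with what is drawn. The ethyl member is `O=[C:4]=[C:5](F)F.CC[C:3]#[C:2]C>>CC[C:3]1=[C:2](C)[C:5](F)(F)[C:4]1=O`. The 1,3-dioxolan-2-yl member is `O=[C:4]=[C:5](F)F.C[C:2]#[C:3]C1OCCO1>>C[C:2]1=[C:3](C2OCCO2)[C:4](=O)[C:5]1(F)F`. Both share the same partner, `O=[C:4]=[C:5](F)F`. In that partner, C4 carries the oxygen and C5 carries two fluorines. The other partner is an alkyne in both members, with C2 and C3 as its two triple-bonded carbons. C2 carries a methyl group in both. C3 carries the group that varies: an ethyl group in one member, and in the other a five-membered ring with two oxygens, attached through the ring carbon between those oxygens. I see no other difference.

Now the bonds. C5-C2 forms. C4-C3 forms. The product in both members is a four-membered ring ketone. The varied group therefore sits directly on an atom that gains a bond, and neither of the two changes is remote from it.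

That leaves me three questions. How high is each barrier? Which new bond has come further in each transition state? What charge sits on C3?

I take the barrier first. Unless something else is named, barriers are counted from the complex of the two partners and given in electronic energy, in the gas phase, at ωB97M-V/def2-TZVP//B3LYP-D3(BJ)/def2-SVP. From the ethyl member to the 1,3-dioxolan-2-yl member the barrier in electronic energy above the complex of the two partners at ωB97M-V/def2-TZVP//B3LYP-D3(BJ)/def2-SVP in the gas phase goes up by 2.7 kcal/mol, from 6.8 kcal/mol to 9.5 kcal/mol.

Next I go to the transition states. Charges are IAO charges and bond orders are Wiberg bond orders in the IAO basis, at B3LYP-D3(BJ)/def2-SVP. The group stands on C3. The bond to ask about is C4-C3, and I set it beside C5-C2. I begin with ethyl on C3. At the transition state of the ethyl member, C5-C2 is less advanced than C4-C3. Now I put the ring on C3. At the transition state of the 1,3-dioxolan-2-yl member, C4-C3 is further along than C5-C2.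

How far along the path does each member stand at that point? The transition state is early in both members. I compare the remaining measures of the two structures. The two members are about the same in the mean share of their change in bond order that the two forming bonds have made, the charge on C5, the charge on C4, the charge on C2 and the synchronicity, all at the transition state.

C3 is the atom that bears the varied group, so I check it directly. The charge on C3 at the transition state of the ethyl member, -0.01 e, is more positive than that at the transition state of the 1,3-dioxolan-2-yl member, -0.07 e.

Where does the step end? The reaction energy in electronic energy between the minima at the two ends of the path at ωB97M-V/def2-TZVP//B3LYP-D3(BJ)/def2-SVP in the gas phase for the ethyl member, -71.5 kcal/mol, is lower than that for the 1,3-dioxolan-2-yl member, -70.3 kcal/mol.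

I still want to see both barriers at the level of the geometries. The ethyl member has a barrier of 5.0 kcal/mol in electronic energy above the complex of the two partners at B3LYP-D3(BJ)/def2-SVP in the gas phase for the ethyl member. The 1,3-dioxolan-2-yl member has a barrier of 7.6 kcal/mol in electronic energy above the complex of the two partners at B3LYP-D3(BJ)/def2-SVP in the gas phase for the 1,3-dioxolan-2-yl member.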